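Start with the groups you can read off the drawing, on the left `O=[S@:8](c1cccnc1)[O:6][CH2:5][C:1]#[CH:7]` and on the right `O=[S@@:8](c1cccnc1)([CH:7]=[C:1]=[CH2:5])=[O:6]`. As drawn, from left to right, this step is a [2,3] rearrangement of a propargyl sulfinate to an allenyl sulfone. What sits on S8 in the reactant? You find a pyridine ring, bonded through a carbon with one ring carbon between it and the ring nitrogen, then a doubly bonded oxygen, and O6 on a single bond. And next to O6? The methylene carbon C5, joined to C1, the inner carbon of a triple bond whose terminal carbon C7 carries one hydrogen. What is the product? Here S8 is a sulfone sulfur with two doubly bonded oxygens, O6 among them, the pyridine ring and C7. Its chain is an allene: C7 carries one hydrogen, the middle carbon C1 carries none, and C5 is a methylene end. Which bond is new? C7-S8 forms, and it ties the terminal carbon of the triple bond to sulfur. Which bond is gone? C5-O6 breaks, and O6 is then bonded to sulfur alone. Between the two sides, C1-C5 rises to a double bond, O6-S8 rises to a double bond, and C7-C1 drops from a triple to a double bond.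

The comparison is of electronic energies in the gas phase; the geometries come from B3LYP-D3(BJ)/def2-SVP and stay the same at both levels; each reaction energy is taken between the reactant and the product, each at its lowest located minimum. At M06-2X/def2-TZVP this step's reaction energy is -11.3 kcal/mol; at ωB97M-V/def2-TZVP it is -14.1 kcal/mol: a shift of -2.8 kcal/mol. In this class, with 78 steps counted, the median shift is -3.1 kcal/mol and eight of ten fall between -3.6 kcal/mol and -2.5 kcal/mol; this step is among those counted and lies inside that span. Given a further step of the class, take 3.1 kcal/mol off the value at M06-2X/def2-TZVP, and the result estimates its reaction energy at ωB97M-V/def2-TZVP, give or take 0.6 kcal/mol, that span's farthest reach from its median; that margin is on the change of level alone. This step by the rule: -11.3 kcal/mol less 3.1 kcal/mol comes to -14.4 kcal/mol; at ωB97M-V/def2-TZVP the calculation gives -14.1 kcal/mol, a gap of 0.3 kcal/mol, inside the margin.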